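Notes to self on a pair of ring-forming additions. Start with the drawings. The three-atom partner `[CH:8]#[N+:1][NH-:5]` has a carbon end, C8, and a nitrogen end, N5, with N1 between them. The alkene is `C[C:4](C)=[CH2:6]` in the methyl member and `C[C:4](C#N)=[CH2:6]` in the cyano member. C6 is a plain methylene end in both. C4 carries one methyl group in both, plus the group that varies. C8-C6 forms and N5-C4 forms, and the products `C[C:4]1(C)[CH2:6][CH:8]=[N:1][NH:5]1` and `C[C@:4]1(C#N)[CH2:6][CH:8]=[N:1][NH:5]1` are five-membered rings. The varied group therefore sits directly on an atom that gets a new bond, namely C4, and one atom away from C6.

What would one expect from the drawings alone? The forecaster reasoned that a cyano group on C4 would pull electron density out of the double bond and bring its empty orbital down. It reasoned that the interaction with the dipole would then be stronger. The forecaster thought that the cyano group would also stabilise whatever radical or anionic character might develop at C4. A second methyl group was expected to do the opposite and to hamper the approach of N5 somewhat. The forecaster expected both effects to point the same way and the cyano member to have the clearly lower barrier.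

Convention for the energies: what follows is electronic energy at ωB97M-V/def2-TZVP on geometries from B3LYP-D3(BJ)/def2-SVP in the gas phase wherever nothing else is named, with each barrier counted from the separated molecules. On which member comes out below, the blind forecast that the cyano member would have the lower barrier holds: the barrier in electronic energy above the separated molecules at ωB97M-V/def2-TZVP//B3LYP-D3(BJ)/def2-SVP in the gas phase for the methyl member, 9.6 kcal/mol, is higher than that for the cyano member, 5.0 kcal/mol. Put as a single difference, the barrier in electronic energy above the separated molecules at ωB97M-V/def2-TZVP//B3LYP-D3(BJ)/def2-SVP in the gas phase of the cyano member lies 4.6 kcal/mol below that of the methyl member. As for the size of that gap, the blind forecast of 5.0 kcal/mol for the gap by which the cyano member would lie below the other, both barriers taken in electronic energy above the separated molecules at ωB97M-V/def2-TZVP//B3LYP-D3(BJ)/def2-SVP in the gas phase, came out 0.4 kcal/mol too large, which counts as a hit.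

Now the two transition states, where the reacting atoms form a ring of five. Before any charges: bond orders are Wiberg bond orders in the IAO basis and charges are IAO charges, at B3LYP-D3(BJ)/def2-SVP. In position along the path, the transition state is early in both members. For the two new bonds, the two members are about the same in the share of its change in bond order that C8-C6 has made, the share of its change in bond order that N5-C4 has made and the charge on C8, all at the transition state. That leaves the charges on the other reacting atoms. The varied group stands on C4, where the charge on C4 at the transition state of the methyl member, 0.06 e, is more positive than that at the transition state of the cyano member, -0.03 e. Its bonding partner is N5, and there the charge on N5 at the transition state of the methyl member, -0.39 e, is more negative than that at the transition state of the cyano member, -0.35 e. At the methylene end, the charge on C6 at the transition state of the cyano member, -0.27 e, is more positive than that at the transition state of the methyl member, -0.32 e. Where the step ends: the reaction energy in electronic energy between the separate, relaxed molecules of the two sides at ωB97M-V/def2-TZVP//B3LYP-D3(BJ)/def2-SVP in the gas phase for the cyano member, -65.7 kcal/mol, is higher than that for the methyl member, -68.4 kcal/mol. Which charge goes with the barrier in this pair?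

In this pair the lower barrier in electronic energy above the separated molecules at ωB97M-V/def2-TZVP//B3LYP-D3(BJ)/def2-SVP in the gas phase goes with the less negative charge on C6 at the transition state.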